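I look at the drawing: `COC(=O)[C:9]1=[C:2](c2ccncc2)[C@H:6]2O[C@@H:8]1[CH:5]=[CH:3]2>>COC(=O)[C:9]#[C:2]c1ccncc1.o1[cH:6][cH:3][cH:5][cH:8]1`. The forecaster thought at once that C6-C2 and C8-C9 should lengthen in the same transition state. As drawn, from left to right, this step is a retro-Diels-Alder loss of an alkyne from a 7-oxanorbornadiene to a furan.

I read the atoms before I go on. C6 and C8 are the two bridgehead carbons. The ring oxygen bridges them. C2 and C9 share one double bond, and C3 and C5 share the other. C2 carries the pyridine ring. C9 carries the methyl ester. C6 is joined to C2, and C8 is joined to C9. Those two links are the bonds that break. C2 and C9 leave as one molecule, and C9-C2 is drawn there as a triple bond. The oxygen, C6, C3, C5 and C8 stay behind as the five-membered furan ring. C6-C3 gains double-bond character. C5-C8 gains double-bond character. C3-C5 drops to a single bond. That is all the drawing tells me.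

Now I follow the forecaster, one step at a time. The forecaster reasoned that the ester on C9 would be the stronger acceptor of the two groups. It reasoned that the ester should take up the negative charge building at C9 as C8-C9 stretched. The forecaster expected C8-C9 to be the longer bond at the transition state. It expected C6-C2 next to the pyridine ring to lag a little. The forecaster thought that the ester and the aryl group should lower the barrier somewhat. It expected a central transition state roughly midway along the path.

I turn to the calculation. Geometry comes first, and energy waits.

What does the saddle point look like? It has a single imaginary frequency of 410i cm-1. Of the stretching of the two breaking bonds in the imaginary mode, C8-C9 makes up 59%.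

I take C6-C2. The optimised structures have C6-C2 measuring 1.56 Å at the reactant end of the path and C6-C2 measuring 2.31 Å at the transition state. The forecast of 2.15 Å for C6-C2 was 0.16 Å too short.

Now C8-C9. The same two points on the path give C8-C9 measuring 1.55 Å at the reactant end of the path and C8-C9 measuring 2.11 Å at the transition state. The forecast of 2.30 Å for C8-C9 was 0.19 Å too long.

I set the two distances side by side. C8-C9 at the transition state, 2.11 Å, is shorter than C6-C2, 2.31 Å.

Distances alone are a poor measure of bonding, so I want a second one. For that, by bond order is meant the Wiberg bond order in the IAO basis, by charge the IAO charge. The saddle point carries a C6-C2 bond order of 0.32 at the transition state and a C8-C9 bond order of 0.38.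

What are the other bonds doing at that moment? I read a C6-C3 bond order of 1.35, a C5-C8 bond order of 1.31 and a C9-C2 bond order of 2.24. Beside them stands a C3-C5 bond order of 1.52.

How do the two breaking bonds compare in timing? The calculation has a synchronicity of 0.95 at the transition state.

How much of each change is done at the saddle point? C6-C2 stands at 67% of its change in bond order at the transition state, and C8-C9 stands at 60% of its change in bond order. On average the two breaking bonds stand at 63% of their change in bond order. The blind forecast that the transition state would be central does not hold: this is a late transition state.

Now the energy, which I have held back until here. Barriers are counted from the reactant at its lowest located minimum; unless something else is named they are given in electronic energy, in the gas phase, at B3LYP-D3(BJ)/def2-SVP.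

I begin with the whole step. For it I read a reaction energy of 19.0 kcal/mol in electronic energy between the separate, relaxed molecules of the two sides at B3LYP-D3(BJ)/def2-SVP in the gas phase.

What does a surrounding medium do to the climb? I try one polar case. Going from the gas phase to the SMD (solvation model based on density) continuum model of acetonitrile at B3LYP-D3(BJ)/def2-SVP, in electronic energy, moves the barrier, counted from the reactant at its lowest located minimum, by 0.8 kcal/mol, which counts as about the same. I try one nonpolar case as well. Going from the gas phase to the SMD (solvation model based on density) continuum model of toluene at B3LYP-D3(BJ)/def2-SVP, in electronic energy, moves the barrier, counted from the reactant at its lowest located minimum, by 0.7 kcal/mol, which counts as about the same.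

How high is the climb itself? I go through the methods one by one. One computed value is a barrier of 42.9 kcal/mol in electronic energy above the reactant at its lowest located minimum at ωB97X-D/def2-SVP//B3LYP-D3(BJ)/def2-SVP in the gas phase. Another is a barrier of 37.6 kcal/mol in electronic energy above the reactant at its lowest located minimum at M06-2X/def2-TZVP//B3LYP-D3(BJ)/def2-SVP in the gas phase. Next comes a barrier of 35.7 kcal/mol in electronic energy above the reactant at its lowest located minimum at B3LYP/6-31G(d)//B3LYP-D3(BJ)/def2-SVP in the gas phase. Finally the calculation has a barrier of 35.6 kcal/mol in electronic energy above the reactant at its lowest located minimum at B3LYP-D3(BJ)/def2-SVP in the gas phase. The blind forecast of 28.0 kcal/mol for the barrier in electronic energy above the reactant at its lowest located minimum at B3LYP-D3(BJ)/def2-SVP in the gas phase was 7.6 kcal/mol too low.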